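Student: How high is the barrier for this shift, and what does the saddle point look like?

Let us start with what the forecaster could see, and what not. It had the drawn reaction, `COC[C:4]([CH2:8][CH2:2][CH:1]=[CH2:3])=[CH2:9]>>COC[C:4](=[CH2:8])[CH2:9][CH2:3][CH:1]=[CH2:2]`, the list of bonds that change, and the method to be used. It had no energy, no distance and no bond order from the calculation. You can read the same things off the drawing yourself. The chain runs from C3 through C1, C2 and C8 to C4 and on to C9. C3-C9 forms between the two methylene ends of the chain. C2-C8 breaks in the middle of it. C3-C1 drops to a single bond, and C1-C2 rises to a double bond. On the other side C4-C9 drops to a single bond, and C8-C4 rises to a double bond. C4 carries the methoxymethyl group on both sides of the arrow, and the plain structure of the product, `C=CCCC(=C)COC`, is written exactly like that of the reactant.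

From that last point the forecaster reasoned that the two sides would be equal in energy. It therefore expected the saddle point to sit at the midpoint of the path, and it expected the two partial bonds to be of equal length. The forecaster pictured the carbon substituent on C4 as a small support for a radical-like centre there. That support should, it thought, pull the two allyl parts a little closer than in the unsubstituted diene, and it should take a little off the barrier as well. The ether oxygen was thought to do next to nothing, since the forecaster judged it to be unconjugated and one atom removed. For the barrier the forecaster started from the value it would assign to the parent diene in a chair arrangement, and it then guessed a slightly reduced figure.

Now to the optimised structure. The six reacting atoms form a ring in a chair shape, and the saddle point carries a single imaginary frequency of 554i cm-1. Across one gap of that ring there is a C3-C9 distance of 2.04 Å at the transition state. On this distance, the forecast of 1.95 Å for C3-C9 was 0.09 Å too short, which counts as a hit. The other gap, where the reactant has a C2-C8 distance of 1.54 Å at the reactant end of the path, shows a C2-C8 distance of 2.05 Å at the transition state. The forecast of 1.95 Å for C2-C8 was 0.10 Å too short, which counts as a hit.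

The next question is how far each bond has come in electronic terms, and for that a convention is needed: the bond orders are of Wiberg's kind, in the IAO basis and the charges are IAO charges, at B3LYP-D3(BJ)/def2-SVP. By that count the ring holds C3-C9 with a bond order of 0.50 at the transition state and C2-C8 with a bond order of 0.50. The four bonds along the two allyl parts come as C1-C2 with a bond order of 1.43, C3-C1 with a bond order of 1.42 and C8-C4 with a bond order of 1.40, and the remaining one is C4-C9 with a bond order of 1.40. Put as progress, on average the two forming and breaking bonds stand at 50% of their change in bond order, and the structure has a synchronicity of 0.99 at the transition state. Along the whole way the path has a single stage. As to where the saddle point lies, the blind forecast that the transition state would be central holds: this is a central transition state.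

That leaves the height of the climb, your opening question. A word on the bookkeeping: what follows is electronic energy at ωB97M-V/def2-TZVP on geometries from B3LYP-D3(BJ)/def2-SVP in the gas phase wherever nothing else is named, with each barrier counted from the reactant at its lowest located minimum. Between the two ends the calculation finds a 0.4 kcal/mol reaction energy in electronic energy between the separate, relaxed molecules of the two sides at ωB97M-V/def2-TZVP//B3LYP-D3(BJ)/def2-SVP in the gas phase. The chair saddle point stands for a barrier of 38.2 kcal/mol in electronic energy above the reactant at its lowest located minimum at ωB97M-V/def2-TZVP//B3LYP-D3(BJ)/def2-SVP in the gas phase. Set against that number, the blind forecast of 31.0 kcal/mol for the barrier in electronic energy above the reactant at its lowest located minimum at ωB97M-V/def2-TZVP//B3LYP-D3(BJ)/def2-SVP in the gas phase was 7.2 kcal/mol too low.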